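`C[N:6](C)[C@@:9]1(COc2ccccc2)[N:8]=[N:5]1`

Student: What does this step do to its atoms, and what can I carry from it to a further step of the same class?

Tutor: Begin at C9, the carbon where everything happens. It carries four bonds: to N8, to N5, to N6 of a dimethylamino group, and to the methylene carbon of a phenoxymethyl group. N6 bears two methyl groups, and the methylene carbon is bonded to the oxygen of the phenoxy group. The ring of the reactant has three atoms. Its members are C9, N8 and N5, with a double bond drawn between N8 and N5. Here is the reaction as drawn: `C[N:6](C)[C@@:9]1(COc2ccccc2)[N:8]=[N:5]1>>C[N:6](C)[C:9]COc1ccccc1.[N:8]#[N:5]`. As drawn, from left to right, this step is a loss of dinitrogen from a diazirine to a carbene. On the right stand two separate molecules, the carbene `C[N:6](C)[C:9]COc1ccccc1` and dinitrogen `[N:8]#[N:5]`. Both C9-N8 and C9-N5 are gone, and that opens the ring. No bond appears between atoms that were apart in the reactant. N8-N5, the double bond of the ring, is drawn as a triple bond in dinitrogen, and each of its two nitrogen atoms has no other partner. In the carbene, C9 has two neighbours, N6 and the methylene carbon, and it bears no hydrogen.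

Both levels are run on one set of geometries, from B3LYP-D3(BJ)/def2-SVP; each reaction energy is taken between the separate, relaxed molecules of the two sides; the energies are electronic, in the gas phase. This step's reaction energy reads -21.2 kcal/mol at B3LYP/def2-SVP and -17.0 kcal/mol at B3LYP-D3(BJ)/def2-SVP; that is a shift of +4.2 kcal/mol. Over 107 counted steps of this class, the median shift is +3.3 kcal/mol and eight of ten fall between +2.5 kcal/mol and +4.5 kcal/mol; this step, one of those counted, lies inside that span. On a further step of the class, add 3.3 kcal/mol to the value at B3LYP/def2-SVP, and the result estimates that step's reaction energy at B3LYP-D3(BJ)/def2-SVP, allowing 1.2 kcal/mol (how far that span reaches from its median); the margin is on the shift between the two levels alone, not on how accurate either level is. This step by the rule: -21.2 kcal/mol plus 3.3 kcal/mol comes to -17.9 kcal/mol; the calculation at B3LYP-D3(BJ)/def2-SVP has -17.0 kcal/mol; the two values lie 0.9 kcal/mol apart, inside the margin.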